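Which groups sit on the reacting atoms of `C[C:5]1=[CH:1][CH:2]=[CH:8]C1.O=[N+]([O-])[C:7]#[C:4]C(F)(F)F>>C[C@@:5]12C[C@@H:8]([CH:2]=[CH:1]1)[C:7]([N+](=O)[O-])=[C:4]2C(F)(F)F`? C5 carries the methyl group and C8 a hydrogen, and one ring methylene links the two. C7 bears the nitro group and C4 the trifluoromethyl group.

Which bonds must change? C5-C4 and C8-C7 form. C1-C2 rises to a double bond, C5-C1 and C2-C8 each drop to a single bond, and the triple bond C4-C7 becomes a double bond.

The step drawn here, read from left to right, is a Diels-Alder reaction with an alkyne as the dienophile.

What might one foresee from these structures? The forecaster reasoned that both groups on the alkyne would pull electron density strongly out of the triple bond. It reasoned that the ring diene would pay no conformational price, and that the methyl group would slightly enrich it. The forecaster expected the groups at the C5-C4 end to push the barrier up a little, but it judged the pull on the triple bond to count for more.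

For the reaction energy, the forecaster reasoned that two pi bonds would be traded for two new sigma bonds, and that this exchange would run downhill. The forecaster expected the nitro group to stay conjugated in the product. The forecaster judged that the bicyclic frame and the bridgehead methyl group would trim the energy release slightly.

How high is the climb? For what follows, the level is ωB97M-V/def2-TZVP//B3LYP-D3(BJ)/def2-SVP in the gas phase, the energies are given in electronic energy and a barrier is counted from the separated molecules, unless something else is named. The calculation yields a barrier that comes to 2.4 kcal/mol in electronic energy above the separated molecules at ωB97M-V/def2-TZVP//B3LYP-D3(BJ)/def2-SVP in the gas phase. The blind forecast of 12.0 kcal/mol for the barrier in electronic energy above the separated molecules at ωB97M-V/def2-TZVP//B3LYP-D3(BJ)/def2-SVP in the gas phase came out 9.6 kcal/mol too high.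

What does the kind of energy do to that number? The first correction brings a barrier that comes to 3.7 kcal/mol in electronic energy with zero-point energy above the separated molecules at ωB97M-V/def2-TZVP//B3LYP-D3(BJ)/def2-SVP in the gas phase. Next comes a barrier that comes to 3.3 kcal/mol in enthalpy above the separated molecules at ωB97M-V/def2-TZVP//B3LYP-D3(BJ)/def2-SVP in the gas phase. The step to free energy lands on a barrier that comes to 18.3 kcal/mol in free energy (harmonic, 1 atm) above the separated molecules at ωB97M-V/def2-TZVP//B3LYP-D3(BJ)/def2-SVP in the gas phase.

The treatment of low modes after Grimme places each vibration's entropy between that of a harmonic oscillator and that of a free rotor, closer to the rotor the softer the vibration, while zero-point energy and enthalpy stay harmonic. That treatment delivers a barrier that comes to 18.4 kcal/mol in free energy (low modes after Grimme, 1 atm) above the separated molecules at ωB97M-V/def2-TZVP//B3LYP-D3(BJ)/def2-SVP in the gas phase. The standard state comes last, with a barrier that comes to 16.4 kcal/mol in free energy (harmonic, 1 M) above the separated molecules at ωB97M-V/def2-TZVP//B3LYP-D3(BJ)/def2-SVP in the gas phase and a barrier that comes to 16.5 kcal/mol in free energy (low modes after Grimme, 1 M) above the separated molecules at ωB97M-V/def2-TZVP//B3LYP-D3(BJ)/def2-SVP in the gas phase.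

Where does the count begin? The two partners also form a complex, and this minimum serves as a second zero. From it the calculation has a barrier that comes to 9.4 kcal/mol in electronic energy above the complex of the two partners at ωB97M-V/def2-TZVP//B3LYP-D3(BJ)/def2-SVP in the gas phase. The same zero carries a barrier that comes to 11.6 kcal/mol in free energy (harmonic, 1 atm) above the complex of the two partners at ωB97M-V/def2-TZVP//B3LYP-D3(BJ)/def2-SVP in the gas phase.

How far apart do the two zeros lie? Counted from the complex of the two partners the barrier in electronic energy at B3LYP-D3(BJ)/def2-SVP in the gas phase is 10.2 kcal/mol higher than counted from the separated molecules. One caution: in a basis of this size each partner borrows the other's basis functions once the two are close, which lowers the complex and the transition state by a few kcal/mol against the separated molecules (basis-set superposition).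

Where does the step lead? The step delivers a reaction energy of -58.8 kcal/mol in electronic energy between the separate, relaxed molecules of the two sides at ωB97M-V/def2-TZVP//B3LYP-D3(BJ)/def2-SVP in the gas phase. The blind forecast of -42.0 kcal/mol for the reaction energy in electronic energy between the separate, relaxed molecules of the two sides at ωB97M-V/def2-TZVP//B3LYP-D3(BJ)/def2-SVP in the gas phase came out 16.8 kcal/mol too high. The path has a reaction energy of -50.8 kcal/mol in electronic energy between the minima at the two ends of the path at ωB97M-V/def2-TZVP//B3LYP-D3(BJ)/def2-SVP in the gas phase. The same minima carry a reaction energy of -46.1 kcal/mol in electronic energy between the minima at the two ends of the path at B3LYP-D3(BJ)/def2-SVP in the gas phase.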